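`C=[C:3](/[N:6]=[C:1](\N)O)[OH:2]`

C1-O2 forms and C3-O2 breaks in the reaction `C=[C:3](/[N:6]=[C:1](\N)O)[OH:2]>>C=[C:3]=[N:6][C:1](N)(O)[OH:2]`. Its class: steps of two public data sets, computed anew, in which bonds between the same elements form, break and change their order in the same pattern. On the left stands one open chain of seven heavy atoms, with no formal charge on any atom. A terminal methylene carbon is joined by a double bond to C3. C3 also carries a hydroxyl group, whose oxygen is O2, and its third neighbour is N6. N6 bears no hydrogen; it is joined to C3 by a single bond and to C1 by a double bond. C1 carries two further groups, an amino group and a second hydroxyl group, and the bonds from C1 to these two groups stay as drawn on both sides of the reaction. The reacting atoms are C1, O2, C3 and N6. Both sides hold the same atoms, so the product is an isomer of the reactant, and it too is an uncharged open chain. O2 keeps its hydrogen and passes from C3 to C1, the two carbons that flank N6, which makes the step a shift of a hydroxyl group from one carbon to the other. At the saddle point the reacting atoms form a ring of four atoms, C1, O2, C3 and N6. In the same step C1-N6 drops to a single bond and C3-N6 rises to a double bond. New in the product is a run of two adjacent double bonds, from the methylene carbon to C3 and from C3 to N6, and C3 now bears no oxygen. C1 now bears four single bonds, to N6, to the amino group and to two hydroxyl groups. Counted from the minimum at the reactant end of the path: electronic energies, gas phase, geometries from B3LYP-D3(BJ)/def2-SVP throughout. At M06-2X/def2-TZVP this step's barrier is 66.8 kcal/mol, at ωB97M-V/def2-TZVP 62.4 kcal/mol: a move by -4.4 kcal/mol. For that change the class's median is -3.7 kcal/mol over 72 steps computed alike; eight of ten lie between -4.5 kcal/mol and -2.5 kcal/mol; this step lies inside that span. A next step of this class computed alike: its barrier at M06-2X/def2-TZVP plus the class's median, give or take 1.2 kcal/mol, is what to expect at ωB97M-V/def2-TZVP: it held in eight of ten or more of these steps. For this step too the sum came within the allowance: 63.1 kcal/mol, 0.7 kcal/mol from its barrier at ωB97M-V/def2-TZVP; with nothing added the two barriers lie 4.4 kcal/mol apart; this step is itself among the 72 steps counted.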